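`C[C:8]1=[C:9](c2ccccc2)[C@@:2]2(F)[C:3](=O)[O:6][C@@H:4]1[CH:11]=[CH:1]2>>O=[C:3]=[O:6].C[c:8]1[cH:4][cH:11][cH:1][c:2](F)[c:9]1-c1ccccc1`

`C[C:8]1=[C:9](c2ccccc2)[C@:2]2(Cl)[C:3](=O)[O:6][C@H:4]1[CH:11]=[CH:1]2>>O=[C:3]=[O:6].C[c:8]1[cH:4][cH:11][cH:1][c:2](Cl)[c:9]1-c1ccccc1`

One class holds both reactions shown: taken from left to right as drawn, either one is a retro-Diels-Alder loss of carbon dioxide from the bicyclic adduct of a 2-pyrone and an alkyne.

The fluoro member and the chloro member share one frame on the left-hand side: a single bicyclic molecule in which the bridgehead atoms C2 and C4 are joined by three two-atom bridges, namely the lactone unit C3-O6, the alkene C1-C11 and the alkene C8-C9, with a methyl group on C8 and a phenyl group on C9. The right-hand side of each reaction holds two molecules. One is carbon dioxide, made up of C3, O6 and the carbonyl oxygen on C3. The other is a benzene ring of the six carbons C2, C1, C11, C4, C8 and C9. The bonds C2-C3 and C4-O6 break, and no pair of atoms unbonded on the left-hand side is bonded on the right-hand side. O6-C3 rises to a double bond. C2-C1, C2-C9, C4-C11 and C4-C8 gain double-bond character, and C1-C11 and C8-C9, double bonds on the left-hand side, become bonds of the benzene ring. The one group that is changed stands on C2: fluorine in the fluoro member, chlorine in the chloro member. On the left-hand side it sits on a bridgehead, an atom whose bond to C3 breaks. On the right-hand side it sits on the ring atom C2, next to C1 and next to C9, which carries the phenyl group.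

Reaction energies are ranked with their signs, the more negative being the lower, and not ranked at 1.0 kcal/mol or less apart; only the medium changes; the reaction energies stay electronic and at B3LYP-D3(BJ)/def2-SVP; for both members the reaction energy is taken between the separate, relaxed molecules of the two sides, right-hand side less left-hand side; the same structures, those optimised in the gas phase, are used in both media. The fluoro member's reaction energy in the gas phase amounts to -47.2 kcal/mol, the chloro member's to -48.5 kcal/mol; the two differ by 1.3 kcal/mol, with the chloro member the lower. Taken in a conductor-like polarizable continuum model of toluene, the reaction energy is -45.5 kcal/mol in the fluoro member's case and -46.9 kcal/mol in the chloro member's; the two differ by 1.4 kcal/mol, with the chloro member the lower. On paper, the chloro member's reaction forwards and the fluoro member's backwards add up to an exchange, whose energy is the chloro member's reaction energy less the fluoro member's. The step from the gas phase to the conductor-like model of toluene changes the reaction energy of the fluoro member by +1.7 kcal/mol and that of the chloro member by +1.6 kcal/mol; that takes the difference from -1.3 kcal/mol to -1.4 kcal/mol: a change of 0.1 kcal/mol. For 326 pairs from 245 reactions of the class, by size, reaction energies shift by 1.6 kcal/mol in the median and differences change by 0.1 kcal/mol; eight in ten differences change by no more than 0.3 kcal/mol; ranking is possible in the gas phase for 247 pairs: in the conductor-like model of toluene the ranking comes out the same in 239, opposite in none, too close to call in 8; this pair is part of that count. On a further pair from this class, take the difference as it stands in the gas phase and use that value in the conductor-like model of toluene: eight pairs out of ten stay within 0.3 kcal/mol; the lower member stays the lower in 239 of 247 pairs that can be ranked; single reaction energies are shifted at least twice as much, 1.6 kcal/mol against 0.1 kcal/mol in the median; the 0.3 kcal/mol reflects how the differences scatter, not how accurate the continuum model is. This pair's own difference changes by 0.1 kcal/mol between the two settings, within the rule's 0.3 kcal/mol; and the chloro member keeps the lower reaction energy from the gas phase to the conductor-like model of toluene.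

How often such an estimate holds was counted on some computed cases of the class; for further cases it may hold less often.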